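Read from the drawn reaction `c1coc([N:10]=[C:7]=[N:5]c2ncco2)n1.[O:3]=[CH:9][OH:4]>>c1coc([NH:10]/[C:7](=[N:5]/c2ncco2)[O:3][CH:9]=[O:4])n1`, the bonds to be made are N10-H4 and C7-O3, and the bond to be broken is O4-H4. As drawn, from left to right, this step is an addition of a carboxylic acid to a carbodiimide over a ring of six, giving the O-acylisourea. The first reactant, `[C:7](=[N:10]c1ncco1)=[N:5]c1ncco1`, has C7 as its central carbon, bonded doubly to N5 and to N10 and bearing no hydrogen. N5 and N10 each carry one ring of five atoms, made up of three carbons, one oxygen and one nitrogen, and each nitrogen is joined to the ring carbon that stands between the ring oxygen and the ring nitrogen. The second reactant, `[O:3]=[CH:9][OH:4]`, is formic acid: C9 bears one hydrogen, a double bond to O3 and a single bond to O4, and O4 holds H4. The oxygen that bonds to C7 is O3, the carbonyl oxygen of the acid, and H4 on the other oxygen passes to N10. C9-O4 rises to a double bond, O3-C9 drops to a single bond, and N10-C7 drops to a single bond. In the product, `[O:4]=[CH:9][O:3]/[C:7](=[N:5]\c1ncco1)[NH:10]c1ncco1`, C7 is bonded singly to O3 and to N10 and doubly to N5. O3 bridges C7 and C9, and C9, with its hydrogen and O4, forms a formyl group on that oxygen. N10 bears the former H4 and its ring, while N5 bears its ring and the double bond to C7. A solvent model enters by single points alone, on the geometries optimised in the gas phase; a barrier is counted from the separated molecules; one level serves throughout, B3LYP-D3(BJ)/def2-SVP, and the energies are electronic. From the gas phase to a conductor-like polarizable continuum model of acetonitrile this step's barrier goes from 6.0 kcal/mol to 7.6 kcal/mol; that makes a shift of +1.6 kcal/mol. Looking at all 53 counted steps of this class, eight of ten shifts lie from +2.9 kcal/mol to +4.7 kcal/mol, around a median of +4.2 kcal/mol; this step is not one of the counted; it lies below that span. If a further step of this class is in question, add 4.2 kcal/mol to the value in the gas phase, and the result estimates that step's barrier in the conductor-like model of acetonitrile, the margin being 1.3 kcal/mol, the farthest that the span runs from its median; the margin takes up the spread of the shift: how near a continuum model comes to a real solvent is another matter. On the present step 6.0 kcal/mol plus 4.2 kcal/mol comes out at 10.2 kcal/mol; in the conductor-like model of acetonitrile the calculation finds 7.6 kcal/mol, so that 2.6 kcal/mol lies between the two, outside the margin; had nothing been added, only 1.6 kcal/mol would lie between the two: this step is served better without the rule. On the same geometries the more reliable ωB97M-V/def2-TZVP gives this step a gas-phase barrier of 11.8 kcal/mol.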